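How much of the two new bonds exists when this step stands at the top of its climb? The drawn structures come first: `C[N-:3][N+:1]#[C:6]c1ccc(Cl)cc1.N#CC[N:9]=[CH2:5]>>C[N:3]1[N:1]=[C:6](c2ccc(Cl)cc2)[N:9](CC#N)[CH2:5]1`. The step drawn here, read from left to right, is a 1,3-dipolar cycloaddition of a nitrile imine to an imine. Partner A is `C[N-:3][N+:1]#[C:6]c1ccc(Cl)cc1`, which bears N1, N3 and C6, and partner B is `[CH2:5]=[N:9]CC#N`, which bears C5 and N9.

In partner A, N3 bears a methyl group and the formal negative charge, N1 bears the formal positive charge, and C6 bears the chlorophenyl ring. In partner B, C5 is a methylene end doubly bonded to N9, and N9 bears a cyanomethyl group. The drawing demands two new bonds, C6-N9 and N3-C5. The product ring holds five atoms: N3, N1, C6, N9 and C5. N9-C5 drops to a single bond, and C6-N1 is drawn triple on the left and double on the right. That settles the bookkeeping and nothing else. Does one new bond appear while the other waits? Which partner gives up charge, and what does each pay to bend into shape?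

The geometry has to be known before anything else. The optimised structure of the transition state has C6-N9 at 2.32 Å and N3-C5 at 2.24 Å at the transition state. For scale, the calculation places C6-N9 measuring 1.43 Å at the product end of the path and N3-C5 measuring 1.46 Å. Lengths are one measure, and a second is needed: bond orders are Wiberg bond orders in the IAO basis and charges are IAO charges, at B3LYP-D3(BJ)/def2-SVP. The transition state carries a bond order of 0.20 for C6-N9 at the transition state and a bond order of 0.26 for N3-C5. How far has each new bond come? C6-N9 has covered 20% of the way to its product bond order, and N3-C5 has covered 27% of the way to its product bond order. And what of the bonds already present between the reacting atoms? The same structure holds a bond order of 2.07 for C6-N1, a bond order of 1.70 for N9-C5 and a bond order of 1.40 for N3-N1.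

Now the question of timing, which a single structure leaves open. Along the path N3-C5 and C6-N9 change together, and along the path the bonds change in one stage. The calculation adds a synchronicity of 0.85 at the transition state. Where between reactants and product does this structure lie? The transition state is early, and the two forming bonds have made 23% of their change in bond order on average at the transition state.

Which way does charge travel? Partner A has given up 0.11 e of charge at the transition state, and partner B has taken up 0.11 e of charge at the transition state.

Energies come next, and here the level is ωB97M-V/def2-TZVP//B3LYP-D3(BJ)/def2-SVP in the gas phase, energies are told in electronic energy and a barrier is measured from the complex of the two partners, save where something else is named. What does bending each partner into shape cost? The electronic distortion energy of partner B at B3LYP-D3(BJ)/def2-SVP in the gas phase, 5.9 kcal/mol, is smaller than that of partner A, 11.2 kcal/mol. Against that cost stands an electronic interaction energy of -17.7 kcal/mol between the two distorted partners at the transition state at B3LYP-D3(BJ)/def2-SVP in the gas phase. How high is the climb, then? The calculation arrives at a barrier that comes to 11.4 kcal/mol in electronic energy above the complex of the two partners at ωB97M-V/def2-TZVP//B3LYP-D3(BJ)/def2-SVP in the gas phase. And where does the step end? It ends with a reaction energy that comes to -57.8 kcal/mol in electronic energy between the minima at the two ends of the path at ωB97M-V/def2-TZVP//B3LYP-D3(BJ)/def2-SVP in the gas phase.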